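Two bonds have to break in `CCO[C@]1(C)C[C@H:2]2[CH:9]=[N:8][C@@H:5]1[N:7]=[N:4]2>>CCO[C@]1(C)C[CH:2]=[CH:9][N:8]=[CH:5]1.[N:4]#[N:7]`: C2-N4 and N7-C5, the links that tie the nitrogen pair into the bicyclic frame. No bond between unjoined atoms has to be made; the gain is in bond order, at three places. On the left side, C2 and C5 are bridgeheads, each with one hydrogen, and three bridges of two atoms run between them. One bridge is C9 and N8, joined by a double bond. Another is N4 and N7, also joined by a double bond, with N4 on C2 and N7 on C5. The remaining one is a methylene group on C2 and, on C5, a quaternary carbon that bears the ethoxy and the methyl group. Any two bridges close a six-membered ring with C2 and C5, so the reactant holds three such rings.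

C2, C9, N8, C5, N7 and N4 make up one of these rings, and every bond that changes lies in it. As C2-N4 and N7-C5 break, the pair of nitrogens leaves as `[N:4]#[N:7]`, and N4-N7 rises to a triple bond. C2 and C5 each give up a bond to nitrogen and make it up within the bridge that stays: C2-C9 rises to a double bond and C5-N8 rises to a double bond. The double bond of that bridge cannot stay where it is, and N8-C9 drops to a single bond. Three units of bond order are given up and three are gained, and no atom is drawn with a formal charge on either side. What remains is `CCO[C@@]1(C)[CH:5]=[N:8][CH:9]=[CH:2]C1`, a six-membered ring of five carbons and one nitrogen, with N8-C9 as the single bond between its two double bonds. The methylene group and the carbon with the ethoxy and methyl groups are carried along unchanged.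

How high is the barrier to this reorganisation of the ring?

No structure was relaxed in a solvent: each number there rests on single points at the gas-phase geometries and is set against the gas phase; energies are electronic, at B3LYP-D3(BJ)/def2-SVP, the barrier counted from the minimum at the reactant end of the path; 0.5 kcal/mol or less counts as about the same. The calculation gives this step a barrier of 7.6 kcal/mol in the gas phase. In the conductor-like model acetonitrile raises the barrier by 1.9 kcal/mol and toluene raises it by 1.0 kcal/mol. In SMD acetonitrile raises the barrier by 2.3 kcal/mol and toluene raises it by 1.1 kcal/mol. For each solvent the two continuum models, the conductor-like one and SMD, give barriers within 0.5 kcal/mol of each other. The charges are IAO charges. The labelled atoms are the ring carbons C2, C5 and C9, the ring nitrogen N8 and the departing nitrogens N4 and N7; at them C2-N4 and N7-C5 break, C2-C9 and C5-N8 rise to double bonds, N4-N7 rises to a triple bond and N8-C9 drops to a single bond. The labelled atoms bear about as much charge, whatever its sign, at the transition state as at the reactant end of the path. Take 100 steps computed alike whose labelled atoms bear about as much charge, signs aside, at the transition state: acetonitrile in the conductor-like model lowers the barrier in 51 of them, leaves it about the same in 33 and raises it in 16; this step is among the 16 with the higher barrier; in SMD acetonitrile raises this step's barrier.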